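`Clc1ccc([N:8]=[N+:2]=[N-:6])cc1.C/[CH:4]=[CH:7]\[N+](=O)[O-]`

We begin with the ring of five reacting atoms, N8, N2, N6, C4 and C7, and with the drawing that holds it: `Clc1ccc([N:8]=[N+:2]=[N-:6])cc1.C/[CH:4]=[CH:7]\[N+](=O)[O-]>>C[C@@H:4]1[N:6]=[N:2][N:8](c2ccc(Cl)cc2)[C@@H:7]1[N+](=O)[O-]`. Let us read the left side slowly. The azide chain runs N8, N2, N6, and N8 carries the chlorophenyl ring. The alkene has C4 and C7 as its two carbons, with a methyl group on C4 and a nitro group on C7. On the right side, N8-C7 and N6-C4 are new bonds, C7-C4 drops to a single bond, and N8-N2 drops to a single bond.

The step drawn here, read from left to right, is a 1,3-dipolar cycloaddition of an azide to an alkene.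

What we want to settle at this board is plain. How high is the barrier of this step? Which kind of energy stands behind that height, and from which starting point do we measure it? Does the answer move when we change either?

Let us fix the convention: energies are given in electronic energy at ωB97M-V/def2-TZVP//B3LYP-D3(BJ)/def2-SVP in the gas phase and a barrier is counted from the separated molecules, unless something else is named. The climb to the saddle point comes out as an 18.4 kcal/mol barrier above the separated molecules, in electronic energy at ωB97M-V/def2-TZVP//B3LYP-D3(BJ)/def2-SVP in the gas phase.

Now we walk along the kinds of energy, one at a time. Zero-point energy is the vibrational energy that a molecule retains even in its lowest vibrational state. With that term on the board, we write a 19.5 kcal/mol barrier above the separated molecules, in electronic energy with zero-point energy at ωB97M-V/def2-TZVP//B3LYP-D3(BJ)/def2-SVP in the gas phase. Enthalpy is next, and the calculation places the saddle point at an 18.9 kcal/mol barrier above the separated molecules, in enthalpy at ωB97M-V/def2-TZVP//B3LYP-D3(BJ)/def2-SVP in the gas phase. Then we turn to free energy, where our entry is a 33.2 kcal/mol barrier above the separated molecules, in free energy (harmonic, 1 atm) at ωB97M-V/def2-TZVP//B3LYP-D3(BJ)/def2-SVP in the gas phase. The low modes receive their own treatment in the next entry, a 33.8 kcal/mol barrier above the separated molecules, in free energy (low modes after Grimme, 1 atm) at ωB97M-V/def2-TZVP//B3LYP-D3(BJ)/def2-SVP in the gas phase. The standard state comes at the end of this walk, and here we note a 31.9 kcal/mol barrier above the separated molecules, in free energy (low modes after Grimme, 1 M) at ωB97M-V/def2-TZVP//B3LYP-D3(BJ)/def2-SVP in the gas phase.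

Now for the other starting point. The two partners can meet in a complex, and that complex is the minimum at the reactant end of the path. From there the climb comes out as a 23.3 kcal/mol barrier above the complex of the two partners, in electronic energy at ωB97M-V/def2-TZVP//B3LYP-D3(BJ)/def2-SVP in the gas phase. The corresponding free-energy entry is a 25.9 kcal/mol barrier above the complex of the two partners, in free energy (low modes after Grimme, 1 M) at ωB97M-V/def2-TZVP//B3LYP-D3(BJ)/def2-SVP in the gas phase.

How far apart do the two starting points lie at the level used for the geometries? Counted from the complex of the two partners the barrier in electronic energy at B3LYP-D3(BJ)/def2-SVP in the gas phase is 7.6 kcal/mol higher than counted from the separated molecules. Keep basis-set superposition in mind: with a double-zeta basis, partners that sit close use each other's basis functions, so the complex and the saddle point both come out a few kcal/mol too low relative to the separated molecules.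

Where does the step lead? The path ends with a reaction energy of -22.0 kcal/mol between the minima at the two ends of the path, in electronic energy at B3LYP-D3(BJ)/def2-SVP in the gas phase. We also have a reaction energy of -28.8 kcal/mol between the minima at the two ends of the path, in electronic energy at ωB97M-V/def2-TZVP//B3LYP-D3(BJ)/def2-SVP in the gas phase.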